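`CC(=O)[C:3](C)=[N+:9]=[N-:1].CC/[CH:7]=[N:6]/C`

The ring to watch has five atoms, C3, N9, N1, N6 and C7, in this step: `CC(=O)[C:3](C)=[N+:9]=[N-:1].CC/[CH:7]=[N:6]/C>>CC[C@@H:7]1[C@:3](C)(C(C)=O)[N:9]=[N:1][N:6]1C`. The step drawn here, read from left to right, is a 1,3-dipolar cycloaddition of a diazo compound to an imine. Reading the drawing: C3 carries a methyl group and an acetyl group and is tied to the nitrogen chain N9 and N1. C7 carries an ethyl group and a hydrogen, and N6 carries a methyl group. Two bonds form, C3-C7 and N1-N6. C3-N9 drops to a single bond. C7-N6 drops to a single bond. The transition state in the calculation is the s-trans form: the oxygen of the carbonyl group on C3 lies on the side of its bond to C3 away from the double bond C3-N9.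

Note to self: one and the same saddle point carries several correct barriers, so always write down which one. How high is this saddle point? Which kind of energy am I quoting when I say "the barrier"? How far does each term move it, and in which direction? And where does the step land?

The setting, unless another is named: electronic energy, ωB97M-V/def2-TZVP//B3LYP-D3(BJ)/def2-SVP, the gas phase, with a barrier measured from the separated molecules. Starting there, the calculation places the saddle point at a barrier of 23.8 kcal/mol at ωB97M-V/def2-TZVP//B3LYP-D3(BJ)/def2-SVP in the gas phase, in electronic energy, above the separated molecules.

Zero-point energy is the vibrational energy that a molecule keeps even at the bottom of its potential curve. With that term in, the step has a barrier of 25.3 kcal/mol at ωB97M-V/def2-TZVP//B3LYP-D3(BJ)/def2-SVP in the gas phase, in electronic energy with zero-point energy, above the separated molecules. For the shift itself, going from electronic energy to electronic energy with zero-point energy at B3LYP-D3(BJ)/def2-SVP in the gas phase raises the barrier, counted from the separated molecules, by 1.5 kcal/mol.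

Enthalpy is the next kind, and it gives a barrier of 24.4 kcal/mol at ωB97M-V/def2-TZVP//B3LYP-D3(BJ)/def2-SVP in the gas phase, in enthalpy, above the separated molecules. Going from electronic energy to enthalpy at B3LYP-D3(BJ)/def2-SVP in the gas phase moves the barrier, counted from the separated molecules, by 0.6 kcal/mol: the two values count as about the same.

Now free energy, with the harmonic treatment: the calculation has a barrier of 39.2 kcal/mol at ωB97M-V/def2-TZVP//B3LYP-D3(BJ)/def2-SVP in the gas phase, in free energy (harmonic, 1 atm), above the separated molecules. Going from electronic energy to free energy (harmonic, 1 atm) at B3LYP-D3(BJ)/def2-SVP in the gas phase raises the barrier, counted from the separated molecules, by 15.4 kcal/mol.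

Swapping the treatment of the low modes gives a barrier of 39.4 kcal/mol at ωB97M-V/def2-TZVP//B3LYP-D3(BJ)/def2-SVP in the gas phase, in free energy (low modes after Grimme, 1 atm), above the separated molecules.

The standard state is the last switch, and the harmonic treatment then stands at a barrier of 37.3 kcal/mol at ωB97M-V/def2-TZVP//B3LYP-D3(BJ)/def2-SVP in the gas phase, in free energy (harmonic, 1 M), above the separated molecules. With both switches made, the saddle point stands at a barrier of 37.5 kcal/mol at ωB97M-V/def2-TZVP//B3LYP-D3(BJ)/def2-SVP in the gas phase, in free energy (low modes after Grimme, 1 M), above the separated molecules.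

What remains is where the step leads: the closed ring of `CC[C@H]1N(C)N=N[C@@]1(C)C(C)=O`.

The ring closure gives a reaction energy of -8.9 kcal/mol at B3LYP-D3(BJ)/def2-SVP in the gas phase, in electronic energy, between the minima at the two ends of the path.

The same step gives a reaction energy of -15.5 kcal/mol at ωB97M-V/def2-TZVP//B3LYP-D3(BJ)/def2-SVP in the gas phase, in electronic energy, between the minima at the two ends of the path.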